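`C/[C:8](C1OCCO1)=[S+:3]\[O-:6].FC(F)(F)[CH:2]=[CH2:1]`

Five atoms make up the ring in which the bonds change: C8, S3 and O6 in one molecule, C1 and C2 in the other. The reaction as drawn is `C/[C:8](C1OCCO1)=[S+:3]\[O-:6].FC(F)(F)[CH:2]=[CH2:1]>>C[C@:8]1(C2OCCO2)[S:3][O:6][CH2:1][C@@H:2]1C(F)(F)F`.

As drawn, from left to right, this step is a 1,3-dipolar cycloaddition of a sulfine (a thiocarbonyl oxide) to an alkene.

On the left, C8 carries a methyl group and a dioxolane ring and is doubly bonded to S3. S3 bears a positive formal charge and is singly bonded to O6, which bears a negative one. In the other molecule, C2 carries the trifluoromethyl group and is doubly bonded to C1, a methylene end. On the right, the five atoms are closed into a ring with no formal charges: C8 is bonded to C2, and O6 is bonded to C1. So two bonds form, C8-C2 and O6-C1. C8-S3 drops to a single bond, and C2-C1 drops to a single bond.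

The structures leave several things open. Where on the path does the transition state lie, and how high is it? Do C8-C2 and O6-C1 change together or one after the other? How many stages does the path have? And how much energy separates its two ends?

Two conventions apply to everything that comes next. Unless something else is named, an energy here is an electronic energy at B3LYP-D3(BJ)/def2-SVP in the gas phase, and a barrier is counted from the complex of the two partners. Likewise, bond orders are Wiberg bond orders in the IAO basis and charges are IAO charges.

The atoms to watch are C8 with C2 and O6 with C1, the pairs that the new bonds join. In the calculation, 25% into the stretch of the path in which the bonds change, the electronic energy at B3LYP-D3(BJ)/def2-SVP in the gas phase stands at 16.3 kcal/mol above the complex of the two partners; C8-C2 is 2.59 Å long (bond order 0.12), O6-C1 is 2.28 Å long (0.17).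

Where along this stretch is the top of the climb? The transition state comes at 48% of the stretch of the path in which the bonds change. The climb comes out as a 21.0 kcal/mol barrier in electronic energy above the complex of the two partners at B3LYP-D3(BJ)/def2-SVP in the gas phase. Beside it stands a 29.6 kcal/mol barrier in electronic energy above the complex of the two partners at ωB97M-V/def2-TZVP//B3LYP-D3(BJ)/def2-SVP in the gas phase. Judged by how far the bond changes have come, the transition state is early.

Now the two new bonds: together, or one after the other? Each has its own mark on the path. C8-C2 is half changed at 59% of the stretch of the path in which the bonds change. O6-C1 is half changed at 54% of that stretch.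

And the number of stages? The path runs in one stage.

What do the same pairs of atoms look like toward the close of the stretch, and where does the energy stand there? On the computed path, 97% into the stretch of the path in which the bonds change, the electronic energy at B3LYP-D3(BJ)/def2-SVP in the gas phase stands at 13.9 kcal/mol below the complex of the two partners; C8-C2 is 1.82 Å long (bond order 0.88), O6-C1 is 1.47 Å long (0.94). At 97% of that stretch the path is not yet at its end: the energy there lies 21.9 kcal/mol above the minimum at the product end of the path. The step shows a -35.8 kcal/mol reaction energy in electronic energy between the minima at the two ends of the path at B3LYP-D3(BJ)/def2-SVP in the gas phase. The path computed for this step runs through the exo saddle point, though the endo one is lower in energy. The def2-SVP basis is too small for the bonds of oxidised sulfur. This step's reaction energy is better taken from ωB97M-V/def2-TZVP, which on the same geometries gives -30.3 kcal/mol.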